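How high is the barrier for `CC[C:11]1=[CH:2][C@:1]2(C)[N:3]=[N:8][C@H:5]1[N:7]=[N:6]2>>CC[c:11]1[cH:5][n:8][n:3][c:1](C)[cH:2]1.[N:7]#[N:6]`, and what does its transition state look like?

On seeing these structures, the forecaster thought of the payoff before anything else: one step would deliver an aromatic ring and a nitrogen-nitrogen triple bond. Let us read the drawing with that thought in mind. C1 carries the methyl group, C5 carries a hydrogen, and C11 carries the ethyl group. A bridge of N6 and N7 joins C1 to C5. The ring runs from C1 through N3, N8, C5, C11 and C2 back to C1, with one double bond between C2 and C11 and another between N3 and N8. C1-N6 and N7-C5 are the two bonds that break, and N6 and N7 leave as one molecule of dinitrogen.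

The forecaster reasoned that these two driving forces would act at once and make the step strongly downhill. A step of that kind should have a low barrier. It should also reach an early transition state, one that would still look like the reactant. The forecaster expected the two breaking bonds to be only modestly stretched at that point. The forecaster argued that the bicyclic skeleton and the weak bonds from the bridge to carbon would keep the cost of stretching small. The forecaster reasoned that the methyl group on C1 would favour a little extra stretch there, so C1-N6 should be slightly the longer of the two.

As drawn, from left to right, this step is a retro-Diels-Alder loss of dinitrogen from the bicyclic adduct of an azine and an alkyne.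

Now to the calculation, one question at a time. Begin with the lengths of the two breaking bonds, the plainest thing to look at in a structure. At the start of the path the optimised structure has C1-N6 measuring 1.53 Å at the reactant end of the path. Walk on to the transition state and the calculation shows C1-N6 measuring 1.70 Å at the transition state. The forecast of 2.02 Å for C1-N6 is 0.32 Å longer than the calculated value.

Now cross to the other side of the bridge. Here the structure has N7-C5 measuring 1.52 Å at the reactant end of the path. The transition state of the same path shows N7-C5 measuring 1.67 Å at the transition state. The forecast of 1.97 Å for N7-C5 is 0.30 Å longer than the calculated value.

What motion carries the molecule over the top? The saddle point has a single imaginary frequency of 416i cm-1. Within that mode, C1-N6 makes up 51% of the stretching of the two breaking bonds in the imaginary mode, and N7-C5 makes up 49% of the stretching of the two breaking bonds in the imaginary mode.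

How far have the two bonds come on their way to breaking? To answer that we need one definition: bond orders are Wiberg bond orders in the IAO basis and charges are IAO charges, at B3LYP-D3(BJ)/def2-SVP. On that scale the transition state has a C1-N6 bond order of 0.69 at the transition state and an N7-C5 bond order of 0.72. Put as a share of the whole change, C1-N6 stands at 23% of its change in bond order, and N7-C5 stands at 22% of its change in bond order. The two breaking bonds have made 22% of their change in bond order on average. The blind forecast that the transition state would be early holds: the saddle point is early. At the transition state, C1-N6 and N7-C5 are about equally far along, and along the path C1-N6 and N7-C5 change together. The path has a single stage.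

Stay at that same point and look at the rest of the molecule. The leaving pair of nitrogens shows an N6-N7 bond order of 2.20 at the transition state. Inside the ring the calculation has an N8-N3 bond order of 1.82 and a C2-C11 bond order of 1.71. At C1 the ring bonds stand at a C1-N3 bond order of 1.02 and a C1-C2 bond order of 1.08. At C5 the corresponding pair is a C5-N8 bond order of 1.04 and a C5-C11 bond order of 1.06.

Energies come next, and they need a convention. Unless something else is named, an energy here is an electronic energy at ωB97M-V/def2-TZVP on geometries from B3LYP-D3(BJ)/def2-SVP in the gas phase, and a barrier is counted from the minimum at the reactant end of the path. The whole step comes with a reaction energy of -63.1 kcal/mol in electronic energy between the minima at the two ends of the path at ωB97M-V/def2-TZVP//B3LYP-D3(BJ)/def2-SVP in the gas phase.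

One check concerns the surroundings of the molecule, and two continuum models serve for it. Going from the gas phase to the SMD (solvation model based on density) continuum model of acetonitrile at B3LYP-D3(BJ)/def2-SVP, in electronic energy, moves the barrier, counted from the reactant at its lowest located minimum, by 0.5 kcal/mol, which counts as about the same. Going from the gas phase to the SMD (solvation model based on density) continuum model of toluene at B3LYP-D3(BJ)/def2-SVP, in electronic energy, moves the barrier, counted from the reactant at its lowest located minimum, by 0.4 kcal/mol, which counts as about the same.

That leaves the height of the barrier itself, the question you began with. With the saddle point and the minima on both sides kept as optimised at B3LYP-D3(BJ)/def2-SVP, the barrier in electronic energy above the minimum at the reactant end of the path in the gas phase comes to 1.2 kcal/mol at B3LYP-D3(BJ)/def2-SVP, 1.0 kcal/mol at B3LYP/6-31G(d), 2.0 kcal/mol at M06-2X/6-31G(d), 2.3 kcal/mol at ωB97X-D/def2-TZVP and 2.1 kcal/mol at ωB97M-V/def2-TZVP. The blind forecast of 12.0 kcal/mol for the barrier in electronic energy above the minimum at the reactant end of the path at ωB97M-V/def2-TZVP//B3LYP-D3(BJ)/def2-SVP in the gas phase lies 9.9 kcal/mol over the calculated value.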